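In `C[C@H:6]1[CH:5]=[C:1](C[Si](C)(C)C)[O:7]1` and `C[C@@H:6]1[CH:5]=[C:1](C2CC2)[O:7]1` a methyl group sits on C6, C5 carries only a hydrogen, O7 carries no group, and C1 carries the one group that differs: (trimethylsilyl)methyl in one member, cyclopropyl in the other. Both reactants are drawn with a four-membered ring, and the step opens that ring.

Which bonds change? O7-C6 breaks, O7-C1 rises to a double bond, C5-C6 rises to a double bond, and C1-C5 drops to a single bond. The varied group therefore stands on an atom at one end of two of these bonds. C1 is also bonded to O7, an end of the breaking bond O7-C6.

What should the change do to the barrier? The forecaster reasoned that the bent ring bonds of the cyclopropyl group would conjugate with the double bond at C1 in the reactant. It thought that a transition state with its pi system in reorganization at C1 would keep only part of that stabilization, and that the barrier would go up. For the (trimethylsilyl)methyl group the forecaster expected the silicon-carbon bond to feed electron density into the reorganizing pi system. The forecaster assumed that this help would reach the transition state at least as much as the reactant. The forecaster concluded that the (trimethylsilyl)methyl member would have the lower barrier and set a figure on the gap.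

What follows is electronic energy at ωB97M-V/def2-TZVP on geometries from B3LYP-D3(BJ)/def2-SVP in the gas phase wherever nothing else is named, with each barrier counted from the reactant at its lowest located minimum. On the ranking of the two members, the blind forecast that the (trimethylsilyl)methyl member would have the lower barrier holds: the barrier in electronic energy above the reactant at its lowest located minimum at ωB97M-V/def2-TZVP//B3LYP-D3(BJ)/def2-SVP in the gas phase for the (trimethylsilyl)methyl member, 25.0 kcal/mol, is lower than that for the cyclopropyl member, 26.1 kcal/mol. The blind forecast of 1.5 kcal/mol for the gap by which the (trimethylsilyl)methyl member would lie below the other, both barriers taken in electronic energy above the reactant at its lowest located minimum at ωB97M-V/def2-TZVP//B3LYP-D3(BJ)/def2-SVP in the gas phase, came out 0.4 kcal/mol too large, which counts as a hit.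

With the group on C1 exchanged, the barrier in electronic energy above the reactant at its lowest located minimum at ωB97M-V/def2-TZVP//B3LYP-D3(BJ)/def2-SVP in the gas phase of the cyclopropyl member lies 1.1 kcal/mol above that of the (trimethylsilyl)methyl member.

What does each member's transition state look like? The bond to ask about is O7-C6, the one bond that breaks. In the optimised structures, O7-C6 at the transition state of the (trimethylsilyl)methyl member, 1.96 Å, and that bond at the transition state of the cyclopropyl member, 1.96 Å, are about the same.

How far along the path does each saddle point stand? The bond orders are of Wiberg's kind, in the IAO basis, at B3LYP-D3(BJ)/def2-SVP, and the transition state is central in both members.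

Where does each step end? The ring is gone in `C/[CH:6]=[CH:5]/[C:1](=[O:7])C[Si](C)(C)C` and in `C/[CH:6]=[CH:5]/[C:1](=[O:7])C1CC1`, and C1 is a ketone carbon in both. For these two openings, the reaction energy in electronic energy between the separate, relaxed molecules of the two sides at ωB97M-V/def2-TZVP//B3LYP-D3(BJ)/def2-SVP in the gas phase for the (trimethylsilyl)methyl member, -24.9 kcal/mol, and that for the cyclopropyl member, -25.9 kcal/mol, are about the same.

How far does the effect hang on the method? The barrier in electronic energy above the reactant at its lowest located minimum at B3LYP-D3(BJ)/def2-SVP in the gas phase for the cyclopropyl member, 24.2 kcal/mol, is higher than that for the (trimethylsilyl)methyl member, 22.3 kcal/mol.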